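The forecaster saw the drawn structures, the bonds that change and the question asked; it saw no number of the calculation. The reaction as drawn is `c1ccccc1C[N:7]1C[C@@H](CO)[C@@H](CC1)c1ccccc1.[Br:5][CH2:2]c1ccc(cc1)F>>OC[C@@H]1C[N@@+:7](Cc2ccccc2)([CH2:2]c2ccc(F)cc2)CC[C@H]1c1ccccc1.[Br-:5]`. On the left stand two neutral molecules: a ring amine whose nitrogen N7 carries a benzyl group, and a fluorinated benzyl bromide in which C2 is bonded to Br5. The amine ring also bears a phenyl group and a hydroxymethyl group. On the right N7 carries four carbon groups and a formal positive charge, and Br5 stands as bromide. N7-C2 forms and C2-Br5 breaks. The step is a displacement of halide from an alkyl halide by a tertiary amine.

From the structures alone the forecaster reasoned that N7 would attack C2 from the back as bromide left. It reasoned that two neutral molecules becoming an ion pair would have to pay for separating their charges. It expected that cost to raise the barrier. The forecaster thought that the benzylic carbon should help, with the aromatic ring spreading charge at C2. It judged that bromide would be a good leaving group and that the tertiary amine would be a strong nucleophile. Those features should lower the barrier. The forecaster argued that the groups on N7 should add some cost and keep the forming bond fairly long. It thought that the hydroxyl hydrogen might reach toward the departing bromide and ease its negative charge. The forecaster expected C2-Br5 to be stretched well beyond its normal length at the transition state. It expected N7-C2 to be fairly advanced there and clearly longer than in the product.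

The neural network potential OrbMol v2 yielded energies and structures. For the height of this step, energies are gas-phase free energy (low modes after Grimme, 298 K, 1 atm), measured from the partners' complex, unless noted. The calculation gives a 25.0 kcal/mol barrier for this step. The blind forecast of 20.0 kcal/mol for the barrier lay 5.0 kcal/mol too low. The path started from one starting conformer.

Turning to the structures, the charges and the Wiberg bond orders stem from GFN2-xTB. The substrate has given up charge at the transition state, and the fluorobenzyl bromide has taken up charge at the saddle point. The two changing bonds show an N7-C2 bond order of 0.34 at the transition state and a C2-Br5 bond order of 0.46. For the breaking bond, the optimised structures have C2-Br5 at 1.97 Å at the path's start and C2-Br5 measuring 2.56 Å at the saddle point. The guess of 2.55 Å for C2-Br5 ended up 0.01 Å too short. For the forming bond, the computed geometries have N7-C2 of length 1.53 Å at the path's product end and N7-C2 measuring 2.03 Å at the saddle point. The forecast of 2.12 Å for N7-C2 proved 0.09 Å too long. The potential approximates ωB97M-V with def2-TZVPD.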